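Notes for later, starting from the drawing. The step as drawn: `C/[CH:4]=[CH:3]/[CH:5]=[CH:6]/COC/[CH:7]=[CH:2]/C>>C[C@@H:4]1[CH:3]=[CH:5][C@@H:6]2COC[C@@H:7]2[C@H:2]1C`. C4 and C2 each carry a methyl group. C3 and C5 carry hydrogen and nothing else. C6 and C7 each carry a methylene, and the two methylenes are joined through one oxygen. The reactant has double bonds at C4-C3, C5-C6 and C2-C7. Two bonds form, C4-C2 and C6-C7. C3-C5 rises to a double bond. C4-C3 drops to a single bond, C5-C6 drops to a single bond, and C2-C7 drops to a single bond. The product as drawn holds a six-membered carbocycle fused to a five-membered ring that contains the oxygen. As drawn, from left to right, this step is an intramolecular Diels-Alder reaction. The ring fusion at the saddle point is cis.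

The forecaster reasoned that the methyl groups on C4 and C2 would push the barrier up somewhat. It reasoned that they would do little electronically. The forecaster thought the oxygen in the tether would lower the cost of folding compared with an all-carbon chain. The forecaster argued that trading two pi bonds for two sigma bonds would release a lot of energy. It thought the methyl groups on neighbouring carbons would trim that gain.

What follows is electronic energy at ωB97M-V/def2-TZVP on geometries from B3LYP-D3(BJ)/def2-SVP in the gas phase, with each barrier counted from the reactant at its lowest located minimum, wherever nothing else is named. The saddle point stands at a barrier of 29.6 kcal/mol at ωB97M-V/def2-TZVP//B3LYP-D3(BJ)/def2-SVP in the gas phase, in electronic energy, above the reactant at its lowest located minimum. On the height of that climb, the blind forecast of 26.0 kcal/mol for the barrier in electronic energy above the reactant at its lowest located minimum at ωB97M-V/def2-TZVP//B3LYP-D3(BJ)/def2-SVP in the gas phase proved 3.6 kcal/mol too low.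

With zero-point energy the count comes to a barrier of 30.3 kcal/mol at ωB97M-V/def2-TZVP//B3LYP-D3(BJ)/def2-SVP in the gas phase, in electronic energy with zero-point energy, above the reactant at its lowest located minimum. Enthalpy gives a barrier of 29.0 kcal/mol at ωB97M-V/def2-TZVP//B3LYP-D3(BJ)/def2-SVP in the gas phase, in enthalpy, above the reactant at its lowest located minimum. The free energy of activation is the gap in free energy between the saddle point and the reactant, the quantity that enters the rate of the step. Here the calculation has a barrier of 33.2 kcal/mol at ωB97M-V/def2-TZVP//B3LYP-D3(BJ)/def2-SVP in the gas phase, in free energy (harmonic, 1 atm), above the reactant at its lowest located minimum. The treatment of the low modes offers a second value, a barrier of 32.3 kcal/mol at ωB97M-V/def2-TZVP//B3LYP-D3(BJ)/def2-SVP in the gas phase, in free energy (low modes after Grimme, 1 atm), above the reactant at its lowest located minimum. Changing the standard state gives a barrier of 33.2 kcal/mol at ωB97M-V/def2-TZVP//B3LYP-D3(BJ)/def2-SVP in the gas phase, in free energy (harmonic, 1 M), above the reactant at its lowest located minimum. The same change on the low-mode value gives a barrier of 32.3 kcal/mol at ωB97M-V/def2-TZVP//B3LYP-D3(BJ)/def2-SVP in the gas phase, in free energy (low modes after Grimme, 1 M), above the reactant at its lowest located minimum.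

Now the starting point of the count. The reactant end of the path is a minimum of its own. The saddle point then stands at a barrier of 26.4 kcal/mol at ωB97M-V/def2-TZVP//B3LYP-D3(BJ)/def2-SVP in the gas phase, in electronic energy, above the minimum at the reactant end of the path.

Last comes where the step leads. The path ends on a -40.1 kcal/mol reaction energy at ωB97M-V/def2-TZVP//B3LYP-D3(BJ)/def2-SVP in the gas phase, in electronic energy, between the minima at the two ends of the path. A second figure is a -35.2 kcal/mol reaction energy at B3LYP-D3(BJ)/def2-SVP in the gas phase, in electronic energy, between the minima at the two ends of the path. The third figure is a -37.0 kcal/mol reaction energy at ωB97M-V/def2-TZVP//B3LYP-D3(BJ)/def2-SVP in the gas phase, in electronic energy, between the reactant and the product, each at its lowest located minimum. The blind forecast of -38.0 kcal/mol for the reaction energy in electronic energy between the reactant and the product, each at its lowest located minimum at ωB97M-V/def2-TZVP//B3LYP-D3(BJ)/def2-SVP in the gas phase proved 1.0 kcal/mol too low, which counts as a hit.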